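`CC[C:8]#[N+:5][N-:1]C.C=[C:7]=[CH2:6]`

An ethyl group sits on C8 and a methyl group on N1 in the left-hand molecule of `CC[C:8]#[N+:5][N-:1]C.C=[C:7]=[CH2:6]>>C=[C:7]1[C:8](CC)=[N:5][N:1](C)[CH2:6]1`. The step drawn here, read from left to right, is a 1,3-dipolar cycloaddition of a nitrile imine to an alkene.

What is each molecule? The nitrile imine is a chain of C8, N5 and N1, with a triple bond from C8 to N5, a formal positive charge on N5 and a formal negative charge on N1. Its partner is three carbons in a row joined by two double bonds: C6 is a methylene end, and C7, the middle carbon, has its other double bond to a further methylene group.

Which bonds change? Two bonds form, C8-C7 and N1-C6. C7-C6 drops to a single bond, and C8-N5 is drawn double in the product.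

What is the product? It is a five-membered ring of C7, C8, N5, N1 and C6, with no formal charges.

No structure was relaxed in a solvent model: each such model acts on the gas-phase geometries as they are; the barriers told here are electronic energies, all at B3LYP-D3(BJ)/def2-SVP; every barrier is taken from the separated molecules. This step has a barrier of 4.6 kcal/mol in the gas phase and one of 5.5 kcal/mol in a conductor-like polarizable continuum model of toluene: a change of +0.9 kcal/mol. In the class as counted, 217 steps, the barrier shifts by a median of +1.2 kcal/mol, in eight of ten steps by +0.8 kcal/mol to +1.7 kcal/mol; this step is one of the counted; it lies within that span. Should a further step of the class come up, the barrier in the conductor-like model of toluene is estimated as the one in the gas phase plus 1.2 kcal/mol, the margin being 0.5 kcal/mol, the span's greatest distance from the median; such a margin leaves the continuum model's own error aside. This step's barrier by the rule is 4.6 kcal/mol plus 1.2 kcal/mol, which is 5.8 kcal/mol; computed in the conductor-like model of toluene, the barrier is 5.5 kcal/mol; the gap, 0.3 kcal/mol, lies inside the margin; with nothing added the gap would be 0.9 kcal/mol.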